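The (methoxycarbonyl)methyl member is `COC(=O)C[C:4]#[N+:3][S-:2].FC(F)(F)[C:8]#[CH:9]>>COC(=O)C[c:4]1[n:3][s:2][cH:9][c:8]1C(F)(F)F`, and the 2-fluorophenyl member is `Fc1ccccc1[C:4]#[N+:3][S-:2].FC(F)(F)[C:8]#[CH:9]>>Fc1ccccc1-[c:4]1[n:3][s:2][cH:9][c:8]1C(F)(F)F`.

One class holds both reactions shown: taken from left to right as drawn, either one is a 1,3-dipolar cycloaddition of a nitrile sulfide to an alkyne.

The single change between the two reactions is the group on C4: a (methoxycarbonyl)methyl group in the (methoxycarbonyl)methyl member, a 2-fluorophenyl group in the 2-fluorophenyl member. Two molecules stand on the left-hand side of each reaction. One is the nitrile sulfide, a chain of C4, N3 and S2 with a triple bond C4-N3, a formal positive charge on N3 and a formal negative charge on S2. The other, common to both members, is an alkyne with a triple bond C8-C9, a trifluoromethyl group on C8 and a hydrogen on C9. The right-hand side of each reaction is one molecule built on a five-membered ring, and it carries no formal charges. Its ring runs C4, N3, S2, C9, C8 and back to C4. The right-hand side has two bonds that the left-hand side lacks, C4-C8 and S2-C9. The triple bonds C4-N3 and C8-C9 are gone, and each of these atom pairs is a bonded pair within the ring. The changed group stands directly on C4, an atom whose bonds change, on both sides of each reaction. In the (methoxycarbonyl)methyl member a methylene carbon is bonded to C4, and the ester group is attached to that methylene carbon. In the 2-fluorophenyl member a carbon of the phenyl ring is bonded to C4, and the fluorine stands on the ring carbon next to it. On the right-hand side, the changed group and the trifluoromethyl group occupy neighbouring ring atoms, C4 and C8.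

In the solvent model no structure is relaxed again: reactants and products stand as optimised in the gas phase; a difference of 1.0 kcal/mol or less is too close to call; above that, the lower reaction energy is the more negative or less positive one; either member's reaction energy is a difference between the separate, relaxed molecules of the two sides: right-hand side less left-hand side; the reaction energies compared are electronic ones, from the single level B3LYP-D3(BJ)/def2-SVP.

In the gas phase the reaction energy of the (methoxycarbonyl)methyl member is -90.5 kcal/mol and that of the 2-fluorophenyl member -84.1 kcal/mol; the difference comes to 6.4 kcal/mol, and the lower value belongs to the (methoxycarbonyl)methyl member.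

For the reaction energy in a conductor-like polarizable continuum model of acetonitrile the calculation returns -85.8 kcal/mol for the (methoxycarbonyl)methyl member and -81.5 kcal/mol for the 2-fluorophenyl member; the difference comes to 4.3 kcal/mol, and the lower value belongs to the (methoxycarbonyl)methyl member.

The difference, the 2-fluorophenyl member's reaction energy less the (methoxycarbonyl)methyl member's, is what a formal exchange would cost or give: the 2-fluorophenyl member's reaction forwards together with the (methoxycarbonyl)methyl member's backwards.

The step from the gas phase to the conductor-like model of acetonitrile changes the reaction energy of the (methoxycarbonyl)methyl member by +4.7 kcal/mol and that of the 2-fluorophenyl member by +2.6 kcal/mol: the difference goes from +6.4 kcal/mol to +4.3 kcal/mol, a change of 2.1 kcal/mol.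

The count for this class covers 363 pairs built from 281 reactions: the median sizes are 3.5 kcal/mol for the shift of a reaction energy and 0.4 kcal/mol for the change of a difference; in eight pairs out of ten the change stays at 1.0 kcal/mol or less; for the 186 pairs that can be ranked in the gas phase, the ranking in the conductor-like model of acetonitrile is the same in 168, reversed in 6 and too close to call in 12; this pair was itself counted.

On a further pair from this class, the difference in the conductor-like model of acetonitrile can be put equal to the one in the gas phase, a rule that is off by 1.0 kcal/mol or less eight times out of ten; the lower member stays the lower in 168 of 186 pairs that can be ranked; the 0.4 kcal/mol of a difference compares with 3.5 kcal/mol for a reaction energy on its own: at least double; the 1.0 kcal/mol reflects how the differences scatter, not how accurate the continuum model is.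

Held against that rule, this pair's difference changes by 2.1 kcal/mol, outside the rule's 1.0 kcal/mol; the (methoxycarbonyl)methyl member stays the lower member, in the gas phase and in the conductor-like model of acetonitrile.

How often such an estimate holds was counted on some computed cases of the class; for further cases it may hold less often.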